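Ethoxycarbonyl member: `C=C[N:7]=[N+:2]=[N-:1].CCOC(=O)C[C:3]#[CH:4]>>C=C[n:7]1[n:2][n:1][cH:4][c:3]1CC(=O)OCC`

Trifluoromethyl member: `C=C[N:7]=[N+:2]=[N-:1].FC(F)(F)C[C:3]#[CH:4]>>C=C[n:7]1[n:2][n:1][cH:4][c:3]1CC(F)(F)F`

The two reactions drawn here belong to one class: read from left to right, each is a 1,3-dipolar cycloaddition of an azide to an alkyne.

One change separates the two drawings: the methylene carbon on the alkyne carries an ethoxycarbonyl group in the ethoxycarbonyl member and a trifluoromethyl group in the trifluoromethyl member. The azide is the same molecule in both, vinyl azide: a vinyl group on N7, then the chain N7, N2, N1, with N1 as the terminal nitrogen. Each alkyne is terminal: C4 carries the hydrogen, C3 carries the methylene carbon, and C3-C4 is the triple bond. The changed group sits on no reacting atom: the methylene carbon stands between it and C3. In both members N7-C3 forms and N1-C4 forms. No bond breaks as drawn; C3-C4 and N2-N1 both stay in the product as ring bonds. Each product is a triazole, a five-membered ring of three nitrogens and two carbons. The ring runs N7, N2, N1, C4, C3 and closes back on N7. The vinyl group stays on N7, the hydrogen stays on C4, and C3 keeps the methylene carbon with its group, so the vinyl group and the side chain stand on neighbouring ring atoms.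

The geometries come from the gas phase for both media; every barrier below is an electronic energy at B3LYP-D3(BJ)/def2-SVP; at 1.0 kcal/mol or less a gap counts as too close to call; the two barriers have the same kind of zero: the separated molecules. The barriers in the gas phase are 10.6 kcal/mol for the ethoxycarbonyl member and 13.9 kcal/mol for the trifluoromethyl member; the gap is 3.3 kcal/mol, and the lower barrier is the ethoxycarbonyl member's. For the ethoxycarbonyl member the barrier in a conductor-like polarizable continuum model of acetonitrile is 13.9 kcal/mol, for the trifluoromethyl member it is 15.3 kcal/mol; the gap is 1.4 kcal/mol, and the lower barrier is the ethoxycarbonyl member's. Between the gas phase and the conductor-like model of acetonitrile the two barriers move by +3.3 kcal/mol (the ethoxycarbonyl member) and +1.4 kcal/mol (the trifluoromethyl member); the trifluoromethyl member's barrier less the ethoxycarbonyl member's makes a gap of +3.3 kcal/mol before the change and of +1.4 kcal/mol after, a move of 1.9 kcal/mol. Among 420 counted pairs that 327 reactions of the class form, barriers move by 2.0 kcal/mol in the median, gaps by 0.3 kcal/mol, each taken without its sign; in eight of ten pairs the gap moves by 0.8 kcal/mol at most; of the 226 pairs whose gap is called in the gas phase, the order in the conductor-like model of acetonitrile is the same in 185, the reverse in none and too close to call in 41; this pair is one of those counted. If a further pair of this class is in question, the gap in the gas phase stands for the gap in the conductor-like model of acetonitrile, give or take 0.8 kcal/mol in eight cases of ten; the barriers themselves move at least twice as far: 2.0 kcal/mol in the median against 0.3 kcal/mol; these numbers are on the change of medium alone, not on how true the continuum model is. This pair's gap moves by 1.9 kcal/mol, beyond the allowance of 0.8 kcal/mol; the pair's order holds: the ethoxycarbonyl member has the lower barrier in the gas phase and in the conductor-like model of acetonitrile.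

How often such an estimate holds was counted on some computed cases of the class; for further cases it may hold less often.

Outside that comparison, on the same geometries, the more reliable ωB97M-V/def2-TZVP gives gas-phase barriers of 17.8 kcal/mol for the ethoxycarbonyl member and 20.2 kcal/mol for the trifluoromethyl member.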